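You asked which groups flank the turning bond; begin with molecule A, `[cH:1]1[c:9](-[c:3]2[c:7]([F:2])ccc[cH:6]2)[c:4]([CH2:8]NS(=O)(=O)c2cc(cc(c2)C(F)(F)F)C(F)(F)F)c(Cl)nc1`. Of the four atoms beside the axis of molecule A, C1 bears a hydrogen, C4 bears a methylene carbon, C6 bears a hydrogen and C7 bears a fluorine. C4 and C1 belong to a pyridine ring, C4 has a chlorine-bearing carbon as its other neighbour, and the methylene on C4 leads to a sulfonamide nitrogen, then through sulfur to a benzene ring with a pair of trifluoromethyl groups. Now take molecule B, `c1c2c([n:14]([CH2:12]C(=O)NC(C)(C)C)[c:11](-[c:16]3[cH:17]cc(c[c:13]3F)F)[cH:15]2)ccc1C(C)(C)C(NC(C)(C)C)=O`. Next to the axis of molecule B, C15 bears a hydrogen, N14 bears a methylene carbon, C17 bears a hydrogen and C13 bears a fluorine. Here C11 sits in the pyrrole ring of an indole, next to the ring nitrogen N14, and the methylene on N14 leads to a tert-butyl amide. Each shows a turn about the bond between two aromatic rings, by way of the flat form. The benzene side reads alike in the two molecules, with fluorine on C7 in one and on C13 in the other. The difference lies on the opposite side: a pyridine against the pyrrole ring of an indole, and a ring carbon against a ring nitrogen as the atom holding the methylene. Both energies and geometries were produced by OrbMol v2, which is a neural network potential. Take molecule A first, and watch how the neighbours pair up at the top of the turn. In the flat form of molecule A C4 lines up with C6, and C1 with C7. The angle between the two ring planes of molecule A reads 9° at the saddle, against about 55° before the turn and about 80° after the turn. The potential approximates ωB97M-V in def2-TZVPD. On the edge where C4 of molecule A faces C6, the closest contact at the saddle point is H8···H6 at 1.73 Å. On the edge where C1 of molecule A faces C7, the closest contact at the transition state is H1···F2 at 1.96 Å. The torsion C4-C9-C3-C7 of molecule A measures 169° in the transition structure. At the saddle point C9-C3 of molecule A comes to 1.51 Å; it is 1.49 Å before the turn and 1.49 Å after the turn. The angle C4-C9-C3 of molecule A moves from 122° through 125° at the transition state to 120°. Gas-phase electronic energy is meant, measured from the starting minimum. The path of this turn crosses a saddle point 13.0 kcal/mol above the start for molecule A. Each barrier comes from one starting conformer only. Counted from the start, the final form of molecule A is 1.2 kcal/mol higher, and the return path faces a barrier of 11.8 kcal/mol for the way back of molecule A. The same reading now applies to the indole case. At the saddle point N14 of molecule B faces C17 and C15 faces C13. At the transition state the angle between the two ring planes of molecule B comes to 1°; it is about 65° before the turn and about 60° after the turn. Where N14 of molecule B passes C17, H12···H17 closes to 1.89 Å at the saddle. This path crosses a saddle point 6.2 kcal/mol above the start for molecule B. A single transition state was found for each molecule, and others may exist. End minus start of molecule B comes to 0.7 kcal/mol, and the two count as level. Now set the two climbs side by side. Molecule B passes over a barrier 6.8 kcal/mol lower than that of molecule A. Read that figure with the whole drawings in view, from the trifluoromethyl groups of the sulfonamide to the tert-butyl amides of the indole. These molecules differ in more than the groups next to the axis.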